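A: On seeing `C1(=O)N(CCNc2n[c:2]([Cl:3])nc3nc[nH]c32)C(c2c1cccc2)=O.C[NH:7]C>>c1(NCCN2C(=O)c3ccccc3C2=O)n[c:2](nc2nc[nH]c21)[NH+:7](C)C.[Cl-:3]`, the forecaster thought of the proton on N7.

B: In kind, the step is an attack by a neutral amine on a chlorine-bearing heteroaryl carbon.

A: C2-N7 forms and C2-Cl3 breaks. The forecaster reasoned that no base would remove that proton. It concluded that the products would be a charge-separated pair, an aryl ammonium cation beside a chloride.

B: What would stabilise such a pair in the gas phase?

A: The forecaster reasoned that only the attraction between the two ions would do so. It judged that a neutral amine attacking there would have to build up costly charges. It concluded that this cost would weigh heavily on the barrier.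

B: And the carbon under attack?

A: The forecaster argued that the two ring nitrogens flanking C2 would activate it. It reasoned that the amino substituent and the imidazole ring would donate density into the pyrimidine ring. The substrate should therefore be only moderately electrophilic, while dimethylamine should be a good nucleophile.

B: What did it picture at the transition state?

A: The forecaster pictured one saddle point with the nitrogen largely bonded and the carbon-chlorine bond clearly stretched. The forming bond should be somewhat longer there than a finished bond to a cationic nitrogen. The forecaster expected the departing chloride to draw charge.

B: Now the calculation. What stands behind its numbers?

A: Behind the energies and geometries stands a neural network potential, OrbMol v2.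

A: For the energies, barriers count from the two partners' complex, in gas-phase electronic energy.

B: Take the leaving group.

A: The substrate shows C2-Cl3 measuring 1.74 Å at the reactant end of the path. Next to it stands C2-Cl3 measuring 1.91 Å in the transition structure. The guess of 2.30 Å for C2-Cl3 lay 0.39 Å too long.

B: And the nitrogen side?

A: The optimised saddle point has a C2-N7 separation of 1.76 Å in the transition structure. The guess of 1.75 Å for C2-N7 was 0.01 Å too short. Next comes C2-N7 measuring 1.50 Å in the path's last minimum.

B: What about the bond orders?

A: GFN2-xTB yielded the Wiberg bond orders and the charges. The saddle point has C2-N7 with a bond order of 0.56 in the transition structure and C2-Cl3 with a bond order of 0.77.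

B: Then the energies. What does the whole step come to?

A: The computation shows a reaction energy that comes to -2.6 kcal/mol between the path's two minima, with the products together as an ion pair.

B: And how high is the saddle point?

A: The step faces a 23.1 kcal/mol barrier. The blind forecast of 38.0 kcal/mol for the barrier proved 14.9 kcal/mol too high. The barrier counts from one conformer and arrangement of the partners, and a lower one is not ruled out. The potential approximates ωB97M-V in def2-TZVPD. The energy of the saddle point was lowered by three tenths of a kcal/mol, to match DFT on like steps.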